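What can be read off the drawing before any number is asked for? The alkene partner is `C=Cc1ccco1`, with labels `c1coc([CH:3]=[CH2:6])c1`. C3 carries the furan ring, a ring of five atoms with one oxygen, and C6 is the open methylene end. The other partner is `CC(=O)OO`, with labels `C[C:10](=[O:8])[O:2][OH:1]`. Its outer oxygen O1 bears the hydrogen H1 and is joined to O2, and O2 is joined to the carbonyl carbon C10, whose other oxygen is O8. The products are `c1coc([C@@H:3]2[CH2:6][O:1]2)c1` and `C[C:10](=[O:2])[OH:8]`. So O1 ends up bridging both alkene carbons: C6-O1 forms and C3-O1 forms. O1-O2 breaks, O1-H1 breaks, and H1-O8 forms, which places the hydrogen on the former carbonyl oxygen.

What would one expect from that alone? The forecaster pictured a cyclic transfer of O1 to the alkene through a single transition state, so the path should run in one stage. The forecaster reasoned that the furan on C3 pushes electron density into the vinyl group, and that this should make the oxygen transfer easier than for a plain terminal alkene. It reasoned that such a partner should give an early transition state with long forming bonds. The forecaster thought that positive character would be steadied at C3 by the ring, so C3-O1 should change before H1-O8. In the forecaster's view the hydrogen would still sit on O1 at the top and would move over only on the way down. The barrier was expected to come out correspondingly small.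

Before any of this can be tested, two conventions have to be known. On energies: unless something else is named, an energy here is an electronic energy at B3LYP-D3(BJ)/def2-SVP in the gas phase, and a barrier is counted from the complex of the two partners. On bonding, the bond orders are of Wiberg's kind, in the IAO basis and the charges are IAO charges.

Where do the atoms stand at the reactant end of the path, and what is the energy there? In the calculation, 1% into the stretch of the path in which the bonds change, the electronic energy at B3LYP-D3(BJ)/def2-SVP in the gas phase stands at 10.1 kcal/mol above the complex of the two partners; C6-O1 is 2.31 Å long (bond order 0.07), C3-O1 is 2.63 Å long (0.04), H1-O8 is 1.74 Å long (0.10), O1-H1 is 0.99 Å long (0.75), O1-O2 is 1.50 Å long (0.90).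

How high is the top? The path's own summit is an 18.9 kcal/mol barrier in electronic energy above the complex of the two partners at B3LYP-D3(BJ)/def2-SVP in the gas phase. A second level on the same geometries returns a 29.5 kcal/mol barrier in electronic energy above the complex of the two partners at ωB97M-V/def2-TZVP//B3LYP-D3(BJ)/def2-SVP in the gas phase. On the height, then: the blind forecast of 14.0 kcal/mol for the barrier in electronic energy above the complex of the two partners at B3LYP-D3(BJ)/def2-SVP in the gas phase lies 4.9 kcal/mol under the calculated value.

Where along the path does that top sit? The computed answer is that the transition state lies at 27% of the stretch of the path in which the bonds change. The blind forecast that the transition state would be early holds: judged by how far the bond changes have come, the transition state is early.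

Which of the changing bonds are engaged at that place? For the two carbon-oxygen bonds, at the transition state, C3-O1 is less advanced than C6-O1. For the peroxide bond and the hydrogen, at the transition state, O1-O2 is further along than H1-O8.

Is the same sequence kept over the whole path? Along the path C6-O1 changes before C3-O1, and along the path O1-O2 changes before H1-O8. The two bonds to H1 need their own check: along the path H1-O8 and O1-H1 change together.

What remains to be looked at beyond the top is the furan-bearing carbon and the hydrogen. The place to inspect them is on the product side, where 76% into the stretch of the path in which the bonds change, the electronic energy at B3LYP-D3(BJ)/def2-SVP in the gas phase stands at 3.4 kcal/mol below the complex of the two partners; C6-O1 is 1.42 Å long (bond order 0.93), C3-O1 is 1.99 Å long (0.42), H1-O8 is 1.40 Å long (0.34), O1-H1 is 1.15 Å long (0.52), O1-O2 is 2.33 Å long (0.07).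

Does that amount to one motion? As to the form of the path, the blind forecast that the path would run in one stage does not hold: the path runs in two stages through a single transition state, with no minimum between them.

One question is left, that of C3-O1 against H1-O8. The midpoints can be set side by side: C3-O1 reaches half of its change at 78% of the stretch of the path in which the bonds change, and H1-O8 reaches half of its change at 79% of that stretch. The blind forecast that C3-O1 would change before H1-O8 along the path stays open: the calculation does not settle it.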